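The question is how high the barrier of the step `O=[C:5]1C[CH2:1][CH2:7]1.C[N:6]=[CH2:2]>>C[N:6]([CH3:2])[CH2:7][CH:1]1C[C:5]1=O` stands, how long C1-C5 and C7-N6 are at its transition state, and where on the path that transition state lies. The forecaster could see the structures, the bonds that change, the level and the medium, and it could see none of the calculated numbers. The drawn reaction brings together a four-membered ring with a carbonyl group and a molecule with a carbon-nitrogen double bond. Partner A is `O=[C:5]1C[CH2:1][CH2:7]1`, which bears C1, C5, C7 and H1, and partner B is `[CH2:2]=[N:6]C`, which bears C2 and N6. In partner A, C5 carries the carbonyl oxygen and is bonded to C7, and C1, opposite C5 in the ring, bears H1. In partner B, N6 bears a methyl group and is doubly bonded to C2. In the product, the former H1 stands on C2, so the nitrogen carries two methyl groups. C7 is bonded to N6 and C1, and C1-C5 closes a three-membered ring that holds the carbonyl group. So C1-C5, C2-H1 and C7-N6 form, C1-H1 and C7-C5 break, and C2-N6 drops to a single bond.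

The forecaster pictured one merged event of hydride transfer, acyl shift and capture by nitrogen. It reasoned that such a step had to be costly. The forecaster argued that H1 would leave an unactivated methylene and that the acyl carbon would shift to a center with no cation stabilization. It expected the contraction of the ring from four to three members to add to that cost. It expected no stabilization of charge to offset it. The forecaster reasoned that the product would lie uphill from the separated reactants and that the transition state should therefore sit late. It expected C1-C5 and C7-N6 to be well on the way to full bonding there, with the breaking bonds far stretched. It expected C7-N6 to remain the longer of the two, because capture by nitrogen should trail the reorganization of the carbon framework.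

Now the calculation. What follows is electronic energy at ωB97M-V/def2-TZVP on geometries from B3LYP-D3(BJ)/def2-SVP in the gas phase wherever nothing else is named, with each barrier counted from the separated molecules. The optimised structure is a saddle point with a single imaginary frequency of 989i cm-1, and the path runs in one stage. What does this saddle point cost, partner by partner? The 103.1 kcal/mol of electronic energy to distort partner A, the 21.7 kcal/mol of electronic energy to distort partner B and the electronic interaction energy of -36.2 kcal/mol between them add up to the barrier of 88.6 kcal/mol in electronic energy above the separated molecules at B3LYP-D3(BJ)/def2-SVP in the gas phase. The barrier asked for is a 98.3 kcal/mol barrier in electronic energy above the separated molecules at ωB97M-V/def2-TZVP//B3LYP-D3(BJ)/def2-SVP in the gas phase. The blind forecast of 62.0 kcal/mol for the barrier in electronic energy above the separated molecules at ωB97M-V/def2-TZVP//B3LYP-D3(BJ)/def2-SVP in the gas phase was 36.3 kcal/mol too low.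

The next question is the new ring bond. The optimised structure has C1-C5 measuring 1.81 Å at the transition state. The forecast of 2.05 Å for C1-C5 was 0.24 Å too long. Turning to nitrogen, the same structure has C7-N6 measuring 2.18 Å. The forecast of 2.10 Å for C7-N6 was 0.08 Å too short, which counts as a hit. For scale, the path ends with C1-C5 measuring 1.47 Å at the product end of the path and C7-N6 measuring 1.45 Å. The hydrogen in transit sits between two carbons, with C1-H1 measuring 1.67 Å at the transition state and C2-H1 measuring 1.21 Å. The old ring bond shows C7-C5 measuring 1.93 Å, starting from C7-C5 measuring 1.53 Å at the reactant end of the path.

How far has each bond come? Bond orders are Wiberg bond orders in the IAO basis and charges are IAO charges, at B3LYP-D3(BJ)/def2-SVP. C1-H1 has covered 77% of the way to its product bond order at the transition state, and C2-H1 has covered 74% of the way to its product bond order. C7-C5 has covered 57% of the way to its product bond order. C1-C5 has covered 39% of the way to its product bond order, and C7-N6 has covered 36% of the way to its product bond order. C1-H1 makes up 57% of the stretching of the several forming and breaking bonds in the imaginary mode. Partner A has given up 0.26 e of charge at the transition state, and partner B has taken up 0.26 e of charge at the transition state. The changing bonds show a synchronicity of 0.83 at the transition state. On average the several forming and breaking bonds stand at 57% of their change in bond order at the transition state. The blind forecast that the transition state would be late does not hold: the transition state is central.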